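Question: when `C#[N+][CH2-]` adds across one double bond of `C=CCC=C`, what bonds does each of the two orientations make, what barrier does each have, and what sets their transition states apart?

The structures as drawn come first. In `[CH:5]#[N+:4][CH2-:1]` three heavy atoms form a chain. C5 is a carbon with one hydrogen, joined by a triple bond to N4, which bears a formal positive charge. C1 at the other end is a methylene carbon with a formal negative charge, joined to N4 by a single bond. Neither end carries a substituent. In `C=CC[CH:8]=[CH2:6]` the reacting double bond is C6-C8. C6 is a terminal methylene carbon with two hydrogens. C8 carries one hydrogen and a methylene group, and that methylene leads on to a second, terminal double bond, which stands outside the labelled reacting atoms. The two ends of each partner differ, so two pairings are possible.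

Path 1 is drawn as `[CH:5]#[N+:4][CH2-:1].C=CC[CH:8]=[CH2:6]>>C=CC[C@@H:8]1[CH2:1][N:4]=[CH:5][CH2:6]1`. Here C5-C6 forms, C1-C8 forms, C6-C8 drops to a single bond and C5-N4 drops to a double bond. In its product, `C=CC[C@H:8]1[CH2:6][CH:5]=[N:4][CH2:1]1`, the chain-bearing C8 is bound to C1. Path 2 is drawn as `[CH:5]#[N+:4][CH2-:1].C=CC[CH:8]=[CH2:6]>>C=CC[C@H:8]1[CH:5]=[N:4][CH2:1][CH2:6]1`. Here C5-C8 forms, C1-C6 forms, C8-C6 drops to a single bond and C5-N4 drops to a double bond. In its product, `C=CC[C@H:8]1[CH:5]=[N:4][CH2:1][CH2:6]1`, the chain-bearing C8 is bound to C5. Both products are five-membered rings holding one carbon-nitrogen double bond.

The forecaster reasoned that the ylide would bend on approach, with an empty orbital on C5 and a filled lobe on C1, a polarity that is probably mistaken, since a bent nitrile ylide usually has its larger filled lobe on the nitrile carbon, C5. It reasoned that an alkene with only an alkyl substituent would interact mainly through its filled orbital, which is probably also mistaken, since a nitrile ylide usually acts mainly as a donor into the alkene's empty orbital. The alkene's filled orbital was thought to have its larger coefficient on C6. The forecaster reasoned that this would join C5 with C6 and then close C1 onto C8. The forecaster argued that the chain on C8 would also be better placed next to the small methylide end. The forecaster expected that path 1 would have the lower barrier.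

The setting, unless another is named: electronic energy, ωB97M-V/def2-TZVP//B3LYP-D3(BJ)/def2-SVP, the gas phase, with a barrier measured from the separated molecules. On the barriers, the blind forecast that path 1 would have the lower barrier does not hold: the barrier in electronic energy above the separated molecules at ωB97M-V/def2-TZVP//B3LYP-D3(BJ)/def2-SVP in the gas phase on path 1, 8.1 kcal/mol, and that on path 2, 8.2 kcal/mol, are about the same.

Next comes the geometry of the two saddle points. The distances to look at are the forming bonds of each path, C5-C6 and C1-C8 on one side, C5-C8 and C1-C6 on the other. C5-C6 at the transition state of path 1, 2.41 Å, is shorter than C1-C8, 2.47 Å. C5-C8 at the transition state of path 2, 2.42 Å, and C1-C6, 2.45 Å, are about the same.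

Now the two paths stand next to each other in energy. Here the barrier in electronic energy above the separated molecules at ωB97M-V/def2-TZVP//B3LYP-D3(BJ)/def2-SVP in the gas phase of path 2 and that of path 1 lie 0.1 kcal/mol apart, which counts as about the same. Path 1 and path 2 lie too close to name a winner.

By bond order is meant the Wiberg bond order in the IAO basis, at B3LYP-D3(BJ)/def2-SVP. With that measure in hand, how far has each path come at its saddle point? The transition state is early in both paths. Within each path, the two forming bonds can be compared with one another. At the transition state of path 1, C5-C6 and C1-C8 are about equally far along, and C1-C6 and C5-C8 are about equally far along at the transition state of path 2. Across the paths, the two paths are about the same in the mean share of their change in bond order that the two forming bonds have made and the synchronicity, all at the transition state.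

The two ring products can be compared as well. For them, the reaction energy in electronic energy between the separate, relaxed molecules of the two sides at ωB97M-V/def2-TZVP//B3LYP-D3(BJ)/def2-SVP in the gas phase on path 1, -77.1 kcal/mol, and that on path 2, -76.4 kcal/mol, are about the same. One further comparison remains, on the barriers. The barrier in electronic energy above the separated molecules at B3LYP-D3(BJ)/def2-SVP in the gas phase on path 1, 5.3 kcal/mol, and that on path 2, 5.5 kcal/mol, are about the same.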